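A: Read the left side of `CC[C:8](=[O:9])[SiH3:7]>>CC[C:8][O:9][SiH3:7]`: C8 bears an ethyl group, the silyl group through Si7, and O9 through a double bond.

B: And the right side?

A: Si7 sits on O9, and C8 keeps only the ethyl group and O9. So Si7-O9 forms, Si7-C8 breaks and C8-O9 drops to a single bond. As drawn, from left to right, this step is a 1,2-shift of silicon from carbon to oxygen in an acylsilane.

B: What would one expect from these structures alone, starting at Si7?

A: The forecaster reasoned that silicon could accept extra coordination. It pictured Si7 bridging C8 and O9 in a cyclic transition state. The oxygen lone pair should reach Si7 early, and Si7-O9 should develop ahead of any loosening of Si7-C8.

B: And the position of that transition state?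

A: The forecaster expected a late transition state because the step would trade a stable carbonyl group for a carbene. It judged the barrier from that same uphill trade.

B: Could a hidden intermediate interrupt the path?

A: The path should run through a single transition state in one stage, with no hidden intermediate.

B: Then to the calculation. What are the conventions?

A: Throughout, barriers are counted from the minimum at the reactant end of the path; unless something else is named they are given in electronic energy, in the gas phase, at B3LYP-D3(BJ)/def2-SVP. By bond order is meant the Wiberg bond order in the IAO basis, by charge the IAO charge.

B: Take Si7 with its two partners, C8 and O9. Where do they stand on the climb?

A: 24% into the stretch of the path in which the bonds change, the electronic energy at B3LYP-D3(BJ)/def2-SVP in the gas phase stands at 34.9 kcal/mol above the minimum at the reactant end of the path; Si7-O9 is 1.95 Å long (bond order 0.29), Si7-C8 is 1.95 Å long (0.69).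

B: How high is the top of the climb?

A: The calculation finds a barrier of 29.7 kcal/mol in electronic energy above the minimum at the reactant end of the path at ωB97M-V/def2-TZVP//B3LYP-D3(BJ)/def2-SVP in the gas phase. The path's own figure is a barrier of 37.0 kcal/mol in electronic energy above the minimum at the reactant end of the path at B3LYP-D3(BJ)/def2-SVP in the gas phase. The blind forecast of 32.0 kcal/mol for the barrier in electronic energy above the minimum at the reactant end of the path at B3LYP-D3(BJ)/def2-SVP in the gas phase lies 5.0 kcal/mol under the calculated value.

B: Where does the transition state lie?

A: The transition state lies at 52% of the stretch of the path in which the bonds change. The blind forecast that the transition state would be late holds: judged by how far the bond changes have come at the transition state, 62% on average (under 40% early, over 60% late), the transition state is late; the per cent of the stretch says where it lies on the way, which is another measure.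

B: Do Si7-O9 and Si7-C8 change together or one after the other?

A: Si7-O9 is half changed at 36% of the stretch of the path in which the bonds change; Si7-C8 is half changed at 47% of that stretch. The blind forecast that Si7-O9 would change before Si7-C8 along the path has the numbers leaning for it: they put Si7-O9 ahead, though not by enough on every measure for a firm call.

B: And how many stages does the path have?

A: The forecast that the path would run in one stage holds: the path has a single stage.

B: Where do Si7-O9 and Si7-C8 stand at the close of the stretch?

A: 98% into the stretch of the path in which the bonds change, the electronic energy at B3LYP-D3(BJ)/def2-SVP in the gas phase stands at 35.3 kcal/mol above the minimum at the reactant end of the path; Si7-O9 is 1.74 Å long (bond order 0.64), Si7-C8 is 2.40 Å long (0.15). The step carries a 35.0 kcal/mol reaction energy in electronic energy between the minima at the two ends of the path at B3LYP-D3(BJ)/def2-SVP in the gas phase.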